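`C[B:5](C)[C@H:4]1[CH:9]=[CH:7][CH:3]=[C:1]1C1CC1>>C[B:5](C)[C@@H:9]1[CH:4]=[C:1](C2CC2)[CH:3]=[CH:7]1`

`C[B:5](C)[C@H:4]1[CH:9]=[CH:7][CH:3]=[C:1]1c1cc(F)cc(F)c1>>C[B:5](C)[C@@H:9]1[CH:4]=[C:1](c2cc(F)cc(F)c2)[CH:3]=[CH:7]1`

The two reactions shown share their class: either one, taken from left to right as drawn, is a [1,5]-sigmatropic shift of a boryl group around a cyclopentadiene ring.

The one change between the two structures is the group on C1: a cyclopropyl ring in the cyclopropyl member, a 3,5-difluorophenyl ring in the 3,5-difluorophenyl member. On the left-hand side of each reaction stands a five-membered carbon ring with a dimethylboryl group on C4. C4 also carries a hydrogen and is the one ring carbon without a double bond. The two ring double bonds are C9-C7 and C3-C1. On the right-hand side the dimethylboryl group stands on C9, and C9 is now the one ring carbon without a double bond. B5-C9 forms and B5-C4 breaks. C4-C1 and C7-C3 each rise to a double bond. C9-C7 and C3-C1 each drop to a single bond. The changed group sits on C1 on both sides, and C1 is itself an atom whose ring bonds change. On the left-hand side C1 is bonded directly to C4, the carbon that holds the boron there. On the right-hand side the boron stands on C9, and C4 lies between that carbon and C1, so one ring atom separates the group's carbon from the carbon that holds the boron.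

Which member has the lower, that is the more negative, reaction energy is said only for differences above 1.0 kcal/mol; the same structures, optimised at B3LYP-D3(BJ)/def2-SVP, are used for both kinds of energy, and the harmonic frequencies come from that level; both reaction energies are defined alike: the difference between the reactant and the product, each at its lowest located minimum, with the left-hand side subtracted; only the kind of energy changes; level and medium stay B3LYP-D3(BJ)/def2-SVP and the gas phase; the conditions behind a free energy are an ideal gas at 1 atm for each molecule, and 298.15 K.

For the reaction energy in electronic energy the calculation returns 1.1 kcal/mol for the cyclopropyl member and 2.7 kcal/mol for the 3,5-difluorophenyl member; the difference comes to 1.6 kcal/mol, and the lower value belongs to the cyclopropyl member.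

In free energy, 0.8 kcal/mol is computed as the reaction energy of the cyclopropyl member, 2.3 kcal/mol as that of the 3,5-difluorophenyl member; the two differ by 1.5 kcal/mol, with the cyclopropyl member the lower.

On paper, the 3,5-difluorophenyl member's reaction forwards and the cyclopropyl member's backwards add up to an exchange, whose energy is the 3,5-difluorophenyl member's reaction energy less the cyclopropyl member's.

The cyclopropyl member's reaction energy shifts by -0.3 kcal/mol between electronic energy and free energy; the 3,5-difluorophenyl member's shifts by -0.4 kcal/mol; that takes the difference from +1.6 kcal/mol to +1.5 kcal/mol: a change of 0.1 kcal/mol.

Within the class (65 counted pairs from 50 reactions), a reaction energy shifts by 0.3 kcal/mol in the median, a difference by 0.3 kcal/mol (sizes only); eight in ten differences change by 0.7 kcal/mol at most; of 47 pairs with a lower member in electronic energy, that member is still the lower in free energy in 42, the other one in none, and the call is too close in 5; this pair was itself counted.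

For a pair of the class that was not counted, take the difference in free energy to be its value in electronic energy: within 0.7 kcal/mol of that value eight times out of ten; the ranking is kept in 42 of 47 ranked pairs; single reaction energies are shifted no more than differences in this class: 0.3 kcal/mol against 0.3 kcal/mol in the median; agreement between the two settings is counted; the accuracy of the harmonic treatment is a separate matter.

The rule, applied to this pair, misses by 0.1 kcal/mol, within the 0.7 kcal/mol allowed; the cyclopropyl member stays the lower member, in electronic energy and in free energy.

How often such an estimate holds was counted on some computed cases of the class; for further cases it may hold less often.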